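Note to self: start with what sits at the reacting atoms in `C[N+:3](=[CH2:4])[N-:1]C(=O)C(F)(F)F.O=C(C(F)(F)F)[CH:6]=[CH2:9]>>C[N:3]1[CH2:4][CH2:9][C@@H:6](C(=O)C(F)(F)F)[N:1]1C(=O)C(F)(F)F`. The azomethine imine `C[N+:3](=[CH2:4])[N-:1]C(=O)C(F)(F)F` has a methyl group on N3 and a trifluoroacetyl group on N1. N3 carries the positive formal charge, N1 the negative one, and C4 is a bare methylene end, double-bonded to N3. The alkene `O=C(C(F)(F)F)[CH:6]=[CH2:9]` has a trifluoroacetyl group and one hydrogen on C6, while C9 is a methylene end with two hydrogens. Worth remembering: both molecules carry the same acyl group, and in each its carbonyl carbon is bonded directly to a reacting atom, N1 in one and C6 in the other.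

As drawn, from left to right, this step is a 1,3-dipolar cycloaddition of an azomethine imine to an alkene.

Two bonds form. C4-C9 joins the two methylene ends, and N1-C6 joins the nitrogen with the negative formal charge to the alkene carbon bearing the trifluoroacetyl group. C4-N3 drops to a single bond, and C9-C6 drops to a single bond. New in the product is a five-membered ring made of N1, N3, C4, C9 and C6, with no formal charge on either nitrogen. C4 and C9 are now adjacent ring methylene groups, and C6 is a stereocentre bearing its hydrogen and the trifluoroacetyl group.

The geometries come from B3LYP-D3(BJ)/def2-SVP; the barriers, electronic energies in the gas phase, count from the separated molecules. 10.5 kcal/mol at M06-2X/def2-TZVP, 9.7 kcal/mol at ωB97M-V/def2-TZVP: this step's barrier moves by -0.8 kcal/mol between the two. In its class, 339 steps computed alike, the same change comes to -0.7 kcal/mol in the median and to between -1.2 kcal/mol and -0.1 kcal/mol in eight of ten: this step lies inside that span. The barrier at ωB97M-V/def2-TZVP of a next step computed alike is estimated by its barrier at M06-2X/def2-TZVP with the class's median added, give or take 0.6 kcal/mol: no fewer than eight of ten counted steps lay within the allowance. The bare distance between this step's two barriers is 0.8 kcal/mol; the median puts the sum at 9.8 kcal/mol, a distance of 0.1 kcal/mol: within the allowance. This step belongs to the 339 steps counted.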